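Student: How high is the barrier of this step, given that one saddle point seems to carry several numbers?

Tutor: Begin with what sits on the reacting atoms in `C/[N+:1]([O-:7])=[CH:6]/c1ccccc1Cl.FC(F)C[C:2]#[CH:8]>>C[N:1]1[O:7][CH:8]=[C:2](CC(F)F)[C@H:6]1c1ccccc1Cl`. C6 carries a hydrogen and a phenyl ring with a chlorine in the ortho position, and it is doubly bonded to N1. N1 bears a methyl group and O7, the oxygen with the negative formal charge. On the other molecule, C8 is the terminal alkyne carbon with its hydrogen, and C2 carries a difluoroethyl chain. Two bonds form, C6-C2 and O7-C8, and a ring of five atoms closes. C6-N1 drops to a single bond, and C2-C8 drops to a double bond.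

The step drawn here, read from left to right, is a 1,3-dipolar cycloaddition of a nitrone to an alkyne.

The forecaster reasoned that the chain on C2 leaves the alkyne close to an unactivated one. The ortho chlorine near C6 should slightly raise the barrier. The forecaster argued that two sigma bonds replacing two pi bonds should make the reaction energy strongly negative. An alkyne should release more here than an alkene would, and the new double bond should gain from conjugation with the lone pairs on the ring oxygen and nitrogen, though the forecaster was mistaken about the nitrogen: only the oxygen adjoins that bond and can conjugate with it.

Now to the climb itself. The level is ωB97M-V/def2-TZVP//B3LYP-D3(BJ)/def2-SVP in the gas phase, the energies are given in electronic energy and a barrier is counted from the separated molecules, unless something else is named. The calculation gives a barrier of 14.4 kcal/mol at ωB97M-V/def2-TZVP//B3LYP-D3(BJ)/def2-SVP in the gas phase, in electronic energy, above the separated molecules. The blind forecast of 17.0 kcal/mol for the barrier in electronic energy above the separated molecules at ωB97M-V/def2-TZVP//B3LYP-D3(BJ)/def2-SVP in the gas phase proved 2.6 kcal/mol too high.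

From here we walk through the kinds of energy. Zero-point energy brings a barrier of 15.6 kcal/mol at ωB97M-V/def2-TZVP//B3LYP-D3(BJ)/def2-SVP in the gas phase, in electronic energy with zero-point energy, above the separated molecules. Enthalpy comes with a barrier of 15.1 kcal/mol at ωB97M-V/def2-TZVP//B3LYP-D3(BJ)/def2-SVP in the gas phase, in enthalpy, above the separated molecules.

Next comes the quantity that enters the rate: the difference between the transition state and the separated reactants at a given temperature and standard state.

The harmonic treatment yields a barrier of 29.1 kcal/mol at ωB97M-V/def2-TZVP//B3LYP-D3(BJ)/def2-SVP in the gas phase, in free energy (harmonic, 1 atm), above the separated molecules. Treating the low modes after Grimme yields a barrier of 30.0 kcal/mol at ωB97M-V/def2-TZVP//B3LYP-D3(BJ)/def2-SVP in the gas phase, in free energy (low modes after Grimme, 1 atm), above the separated molecules. Changing the standard state, with harmonic modes, yields a barrier of 27.2 kcal/mol at ωB97M-V/def2-TZVP//B3LYP-D3(BJ)/def2-SVP in the gas phase, in free energy (harmonic, 1 M), above the separated molecules. With both treatments in place, the climb stands as a barrier of 28.2 kcal/mol at ωB97M-V/def2-TZVP//B3LYP-D3(BJ)/def2-SVP in the gas phase, in free energy (low modes after Grimme, 1 M), above the separated molecules.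

That leaves where the step leads. The path ends with a reaction energy of -40.6 kcal/mol at ωB97M-V/def2-TZVP//B3LYP-D3(BJ)/def2-SVP in the gas phase, in electronic energy, between the minima at the two ends of the path. The same path shows a reaction energy of -35.1 kcal/mol at B3LYP-D3(BJ)/def2-SVP in the gas phase, in electronic energy, between the minima at the two ends of the path. The separated molecules show a reaction energy of -48.2 kcal/mol at ωB97M-V/def2-TZVP//B3LYP-D3(BJ)/def2-SVP in the gas phase, in electronic energy, between the separate, relaxed molecules of the two sides. The blind forecast of -45.0 kcal/mol for the reaction energy in electronic energy between the separate, relaxed molecules of the two sides at ωB97M-V/def2-TZVP//B3LYP-D3(BJ)/def2-SVP in the gas phase proved 3.2 kcal/mol too high.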